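Begin with me at the reactant end of the path, where every bond still stands as drawn on the left of this scheme: `C[CH:1]=[N+:4]=[N-:8].C/[CH:2]=[CH:5]/C1CCCC1>>C[C@H:1]1[N:4]=[N:8][C@H:2](C)[C@H:5]1C1CCCC1`. The step drawn here, read from left to right, is a 1,3-dipolar cycloaddition of a diazo compound to an alkene. Read the left side with me, atom by atom. One partner, `C[CH:1]=[N+:4]=[N-:8]`, has a carbon, C1, that carries a methyl group and a hydrogen and is joined by a double bond to N4; you see N4 as the central nitrogen, formally positive, and N8 as the terminal nitrogen, formally negative. The other partner, `C/[CH:2]=[CH:5]/C1CCCC1`, is an alkene: C2 bears a methyl group, C5 bears a cyclopentyl ring, and a double bond joins the two.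

On the right you find a ring of five atoms, running C1, N4, N8, C2, C5 and back to C1, and the formal charges are gone. Two bonds form to close it: C1-C5 and N8-C2. C1-N4 drops to a single bond, and so does C5-C2. N4-N8 is drawn as a double bond on both sides of the scheme. The methyl groups stay on C1 and C2, and the cyclopentyl ring stays on C5, the ring atom between them.

Now the ground rules. Unless something else is named, barriers are counted from the complex of the two partners and given in electronic energy, in the gas phase, at B3LYP-D3(BJ)/def2-SVP. Also, by bond order is meant the Wiberg bond order in the IAO basis, by charge the IAO charge.

Stop at a point near the start of the stretch in which the bonds change, and look at C1 with C5 and at N8 with C2. The point at 2% of the stretch of the path in which the bonds change has an electronic energy at B3LYP-D3(BJ)/def2-SVP in the gas phase of 8.6 kcal/mol above the complex of the two partners, with 2.69 Å for C1-C5 (bond order 0.06), 2.61 Å for N8-C2 (0.05).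

Where does the transition state lie? The transition state is reached at 40% of the stretch of the path in which the bonds change. How high is it? In the calculation the climb to it is a barrier that comes to 17.7 kcal/mol above the complex of the two partners, in electronic energy at B3LYP-D3(BJ)/def2-SVP in the gas phase. Beside it stands a barrier that comes to 20.2 kcal/mol above the complex of the two partners, in electronic energy at ωB97M-V/def2-TZVP//B3LYP-D3(BJ)/def2-SVP in the gas phase. How far have the two forming bonds come there? The two forming bonds have made 33% of their change in bond order at the transition state, on average: by that measure (under 40% early, over 60% late) it is early; where it lies on the way, in per cent of the stretch, is another measure.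

The path has a single stage. Now look at C1 with C5 and at N8 with C2 once more, beyond the transition state. The point at 73% of the stretch of the path in which the bonds change has an electronic energy at B3LYP-D3(BJ)/def2-SVP in the gas phase of 2.8 kcal/mol above the complex of the two partners, with 1.89 Å for C1-C5 (bond order 0.79), 1.93 Å for N8-C2 (0.70). From the point at 73% of that stretch the energy has 32.1 kcal/mol yet to fall to the minimum at the product end of the path. The calculation gives a reaction energy of -29.3 kcal/mol between the minima at the two ends of the path, in electronic energy at B3LYP-D3(BJ)/def2-SVP in the gas phase. This step's reaction energy is better taken from ωB97M-V/def2-TZVP, which on the same geometries gives -37.1 kcal/mol.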